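Which bonds do I have to make and break in `CC(C)O/[CH:2]=[CH:8]/[C:4](C)=[N+:3]=[N-:6]>>CC(C)O[C@H:2]1[CH:8]=[C:4](C)[N:3]=[N:6]1`? C2-N6 is the one bond to make: a new bond closes between the carbon that carries the oxygen and the terminal nitrogen. As drawn, no bond breaks outright. The rest is a reshuffle along the chain. C2-C8 drops to a single bond. C8-C4 rises to a double bond. C4-N3 drops to a single bond. N3-N6 is drawn double on both sides of the arrow, and I leave it for the calculation to speak on.

As drawn, from left to right, this step is a 1,5-electrocyclisation of a vinyldiazo compound to a 3H-pyrazole.

Now the groups. C2 carries the isopropoxy group through its oxygen. C4 carries a methyl group. N3 bears the formal plus charge and N6 the formal minus charge. The product `CC1=C[C@H](OC(C)C)N=N1` holds a five-membered ring.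

So I have my questions. How close is N6 to C2 at the saddle point? How far has each bond moved there? Does charge pass between the two ends of the chain? How high is the climb, and where does the step end?

I take the distance. The optimised structure shows a C2-N6 distance of 2.28 Å at the transition state, and I set beside it a C2-N6 distance of 1.50 Å at the product end of the path.

On to the bond orders. The charges are IAO charges and the bond orders are of Wiberg's kind, in the IAO basis, at B3LYP-D3(BJ)/def2-SVP. The new bond has a bond order of 0.37 for C2-N6 at the transition state. C2-N6 stands at 34% of its change in bond order. Along the chain I read a bond order of 1.37 for C2-C8, a bond order of 1.44 for C8-C4 and a bond order of 1.21 for C4-N3. The nitrogen pair stands at a bond order of 2.07 for N3-N6.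

Next, the charge question. C2 holds 0.04 e on C2 at the reactant end of the path and 0.03 e on C2 at the transition state. N6 holds -0.16 e on N6 at the reactant end of the path and -0.17 e on N6 at the transition state.

Where does that put the saddle point on the path? The saddle point is early. And how many stages are there? The path has a single stage.

Now the cost. Here the level is B3LYP-D3(BJ)/def2-TZVP//B3LYP-D3(BJ)/def2-SVP in the gas phase, energies are told in free energy (low modes after Grimme, 1 M) and a barrier is measured from the minimum at the reactant end of the path, save where something else is named. In the calculation the climb comes out as a 21.4 kcal/mol barrier above the minimum at the reactant end of the path, in free energy (low modes after Grimme, 1 M) at B3LYP-D3(BJ)/def2-TZVP//B3LYP-D3(BJ)/def2-SVP in the gas phase. The step ends with a reaction energy that comes to -2.5 kcal/mol between the minima at the two ends of the path, in free energy (low modes after Grimme, 1 M) at B3LYP-D3(BJ)/def2-TZVP//B3LYP-D3(BJ)/def2-SVP in the gas phase. For steps of this kind the more reliable ωB97M-V/def2-TZVP puts the reaction energy about 10 kcal/mol lower than B3LYP-D3(BJ)/def2-TZVP does, which would make it about -12 kcal/mol in free energy for this step.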